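`Clc1ccc[c:4]([B:2]2OCCO2)c1.C[C:3](=[O:5])[OH:9]`

Start with the drawing. C4 is a carbon of the benzene ring and carries B2; the chlorine stands on the same ring, with one ring carbon between its carbon and C4. B2 sits in a five-membered ring with two oxygens and two methylene carbons. On the other molecule, C3 carries a methyl group, a doubly bonded O5 and a singly bonded O9, and O9 carries H9.

The step as drawn: `Clc1ccc[c:4]([B:2]2OCCO2)c1.C[C:3](=[O:5])[OH:9]>>Clc1ccc[cH:4]c1.C[C:3]([O:5][B:2]1OCCO1)=[O:9]`

Reading across the arrow, B2-O5 forms and C4-H9 forms, while B2-C4 breaks and H9-O9 breaks. C3-O5 drops to a single bond and O9-C3 rises to a double bond. So B2 moves from C4 to O5, and H9 moves from O9 to C4.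

As drawn, from left to right, this step is a protonolysis of a carbon-boron bond by a carboxylic acid through a six-membered ring.

The reacting atoms B2, O5, C3, O9, H9 and C4 form that ring of six atoms at the saddle point. The saddle point and the minima on both sides were optimised at B3LYP-D3(BJ)/def2-SVP, and every other level here is a single point on those geometries.

Open questions for my notes: how high is this saddle point, what does the reaction energy come to, and how far do those numbers differ from level to level?

For the record, barriers are counted from the separated molecules; unless something else is named they are given in electronic energy, in the gas phase, at B3LYP-D3(BJ)/def2-SVP. The calculation gives a barrier of 16.3 kcal/mol in electronic energy above the separated molecules at B3LYP-D3(BJ)/def2-SVP in the gas phase. Alongside it stands a reaction energy in electronic energy between the separate, relaxed molecules of the two sides at B3LYP-D3(BJ)/def2-SVP in the gas phase that comes to -15.6 kcal/mol.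

Next, the level that keeps this basis set and drops the dispersion term from its name. On those geometries the result is a barrier of 23.2 kcal/mol in electronic energy above the separated molecules at B3LYP/def2-SVP//B3LYP-D3(BJ)/def2-SVP in the gas phase. It also gives a reaction energy in electronic energy between the separate, relaxed molecules of the two sides at B3LYP/def2-SVP//B3LYP-D3(BJ)/def2-SVP in the gas phase that comes to -16.7 kcal/mol. Set against B3LYP-D3(BJ)/def2-SVP, B3LYP/def2-SVP//B3LYP-D3(BJ)/def2-SVP raises the barrier, counted from the separated molecules, by 6.8 kcal/mol, both in electronic energy in the gas phase.

The next level keeps that functional and swaps the basis set for another one. Here the saddle point carries a barrier of 25.4 kcal/mol in electronic energy above the separated molecules at B3LYP/6-31G(d)//B3LYP-D3(BJ)/def2-SVP in the gas phase. For the two sides of the step there is a reaction energy in electronic energy between the separate, relaxed molecules of the two sides at B3LYP/6-31G(d)//B3LYP-D3(BJ)/def2-SVP in the gas phase that comes to -18.0 kcal/mol. Set against B3LYP-D3(BJ)/def2-SVP, B3LYP/6-31G(d)//B3LYP-D3(BJ)/def2-SVP raises the barrier, counted from the separated molecules, by 9.1 kcal/mol, both in electronic energy in the gas phase.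

Now a different functional with a different basis set. On the same geometries, the outcome is a barrier of 22.2 kcal/mol in electronic energy above the separated molecules at ωB97M-V/def2-TZVP//B3LYP-D3(BJ)/def2-SVP in the gas phase. Beside it goes a reaction energy in electronic energy between the separate, relaxed molecules of the two sides at ωB97M-V/def2-TZVP//B3LYP-D3(BJ)/def2-SVP in the gas phase that comes to -14.6 kcal/mol. Set against B3LYP-D3(BJ)/def2-SVP, ωB97M-V/def2-TZVP//B3LYP-D3(BJ)/def2-SVP raises the barrier, counted from the separated molecules, by 5.8 kcal/mol, both in electronic energy in the gas phase.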